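`C[Si](C)(C)[C:1](=[CH2:4])[CH-:6][N+:7]#[C:5]C>>C[Si](C)(C)[C:1]1=[CH:6][N:7]=[C:5](C)[CH2:4]1`

`C[C:5]#[N+:7][CH-:6][C:1](C1CCCC1)=[CH2:4]>>C[C:5]1=[N:7][CH:6]=[C:1](C2CCCC2)[CH2:4]1`

Read from left to right, both reactions drawn here are of one class: each is a 1,5-electrocyclisation of a C-vinyl nitrile ylide.

Both members share one reacting chain of five atoms. In the trimethylsilyl member and in the cyclopentyl member alike, a methyl group sits on C5, C5 is triple-bonded to the positively charged N7, N7 is bonded to C6, which carries the negative charge and one hydrogen, C6 is bonded to C1, and C1 is double-bonded to the methylene carbon C4. Each reactant is an open chain with its two charges on neighbouring atoms. One new bond forms, C5-C4, and it joins the two ends of the chain. No bond breaks. C1-C4 drops to a single bond, C6-C1 rises to a double bond, and C5-N7 goes from triple to double as drawn. The one group that is changed is the substituent on C1: trimethylsilyl, attached through silicon, in one member, and cyclopentyl, attached through a ring carbon, in the other. C1 is neither end of the new bond; it stands next to C4. Each product is an uncharged five-membered ring with one nitrogen, a carbon-nitrogen double bond and a carbon-carbon double bond, and it carries the methyl group and the changed group.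

No lower barrier is named where the two lie within 1.0 kcal/mol; the numbers compared are electronic energies in the gas phase; both levels are asked on one set of geometries, optimised at B3LYP-D3(BJ)/def2-SVP; the zero of both barriers is the reactant at its lowest located minimum.

For the trimethylsilyl member the barrier at B3LYP/def2-SVP is 12.8 kcal/mol, for the cyclopentyl member it is 14.5 kcal/mol; between the two lies a gap of 1.7 kcal/mol, the trimethylsilyl member being the lower.

At B3LYP-D3(BJ)/def2-SVP one finds a barrier of 13.4 kcal/mol for the trimethylsilyl member and of 14.2 kcal/mol for the cyclopentyl member, a gap of 0.8 kcal/mol: too close to call.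

Going from B3LYP/def2-SVP to B3LYP-D3(BJ)/def2-SVP, the barrier of the trimethylsilyl member moves by +0.6 kcal/mol, that of the cyclopentyl member by -0.3 kcal/mol; with its sign, as the cyclopentyl member's barrier less the trimethylsilyl member's, the gap reads +1.7 kcal/mol and then +0.8 kcal/mol: a move of 0.9 kcal/mol.

With 112 pairs of 98 reactions of this class counted, barriers move by 1.1 kcal/mol in the median, gaps by 0.4 kcal/mol, each taken without its sign; in eight of ten pairs the gap moves by 0.8 kcal/mol at most; among the 61 pairs with a called gap at B3LYP/def2-SVP the order is the same at B3LYP-D3(BJ)/def2-SVP for 47, the other way round for none and too close to call for 14; this pair is among those counted.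

For a further pair of this class, the gap at B3LYP/def2-SVP stands for the gap at B3LYP-D3(BJ)/def2-SVP, give or take 0.8 kcal/mol in eight cases of ten; against a gap's 0.4 kcal/mol, a barrier's own median move is 1.1 kcal/mol: twice as much or more; what is counted is how the change of level carries through a pair, not the error of either level.

With 0.9 kcal/mol, the move of this pair's gap lies beyond the 0.8 kcal/mol that eight of ten keep; and the order that is called at B3LYP/def2-SVP cannot be called at B3LYP-D3(BJ)/def2-SVP.

How often such an estimate holds was counted on some computed cases of the class; for further cases it may hold less often.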